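The structures in `C[N:3]=[N+:8]=[N-:4].CC(=O)N[C:9](C)=[CH2:1]>>CC(=O)N[C@@:9]1(C)[N:3](C)[N:8]=[N:4][CH2:1]1` put a methyl group on the azide nitrogen N3, while the terminal azide nitrogen N4 bears no substituent. The alkene carbon C9 bears a methyl group and the acetamido nitrogen, and C1 is a bare methylene end. As drawn, from left to right, this step is a 1,3-dipolar cycloaddition of an azide to an alkene. Two bonds form, N3-C9 and N4-C1. The C9-C1 double bond drops to a single bond, N3-N8 drops to a single bond, and C9 becomes a stereocentre in the new ring.

From these structures the forecaster reasoned that the azide would have to bend and the alkene carbons pyramidalize before much bonding would be gained. The amide group on the alkene should lower the barrier somewhat. The substitution at C9 and the methyl group on N3 should work against that gain. For the product, the forecaster reasoned that two pi bonds would be traded for two sigma bonds. The step should therefore be clearly exothermic, though the new ring would keep a weak nitrogen-nitrogen double bond. Electronic energy without thermal corrections should also make the step look more downhill.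

How high is the saddle point? The setting, unless another is named: electronic energy, ωB97M-V/def2-TZVP//B3LYP-D3(BJ)/def2-SVP, the gas phase, with a barrier measured from the complex of the two partners. In the calculation the step has a 25.5 kcal/mol barrier in electronic energy above the complex of the two partners at ωB97M-V/def2-TZVP//B3LYP-D3(BJ)/def2-SVP in the gas phase. As for the barrier, the blind forecast of 24.0 kcal/mol for the barrier in electronic energy above the complex of the two partners at ωB97M-V/def2-TZVP//B3LYP-D3(BJ)/def2-SVP in the gas phase proved 1.5 kcal/mol too low, which counts as a hit.

The number quoted also depends on the kind of energy. The first correction yields a 25.4 kcal/mol barrier in electronic energy with zero-point energy above the complex of the two partners at ωB97M-V/def2-TZVP//B3LYP-D3(BJ)/def2-SVP in the gas phase. Next comes a 24.3 kcal/mol barrier in enthalpy above the complex of the two partners at ωB97M-V/def2-TZVP//B3LYP-D3(BJ)/def2-SVP in the gas phase. The free energy of activation is the difference in free energy between the saddle point and the starting state, the quantity that enters a rate expression. The computed value is a 27.7 kcal/mol barrier in free energy (harmonic, 1 atm) above the complex of the two partners at ωB97M-V/def2-TZVP//B3LYP-D3(BJ)/def2-SVP in the gas phase. Moving to the other standard state leaves a 27.7 kcal/mol barrier in free energy (harmonic, 1 M) above the complex of the two partners at ωB97M-V/def2-TZVP//B3LYP-D3(BJ)/def2-SVP in the gas phase. Treating the low modes differently yields a 26.8 kcal/mol barrier in free energy (low modes after Grimme, 1 atm) above the complex of the two partners at ωB97M-V/def2-TZVP//B3LYP-D3(BJ)/def2-SVP in the gas phase. Its counterpart at the other standard state is a 26.8 kcal/mol barrier in free energy (low modes after Grimme, 1 M) above the complex of the two partners at ωB97M-V/def2-TZVP//B3LYP-D3(BJ)/def2-SVP in the gas phase.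

The method can also be varied while the geometries stay fixed. Level after level on the same structures (the saddle point and the minima on both sides, from B3LYP-D3(BJ)/def2-SVP), the barrier in electronic energy above the complex of the two partners in the gas phase reads 21.8 kcal/mol at B3LYP-D3(BJ)/def2-SVP, 25.3 kcal/mol at ωB97X-D/6-311+G(d,p), 25.0 kcal/mol at ωB97X-D/def2-SVP, 27.7 kcal/mol at ωB97X-D/def2-TZVP and 25.5 kcal/mol at ωB97M-V/def2-TZVP. Taken one by one, in electronic energy in the gas phase, the change from B3LYP-D3(BJ)/def2-SVP to ωB97X-D/def2-SVP//B3LYP-D3(BJ)/def2-SVP raises the barrier, counted from the complex of the two partners, by 3.2 kcal/mol. Next, in electronic energy in the gas phase, the change from B3LYP-D3(BJ)/def2-SVP to ωB97X-D/6-311+G(d,p)//B3LYP-D3(BJ)/def2-SVP raises the barrier, counted from the complex of the two partners, by 3.5 kcal/mol. Finally, in electronic energy in the gas phase, the change from B3LYP-D3(BJ)/def2-SVP to ωB97X-D/def2-TZVP//B3LYP-D3(BJ)/def2-SVP raises the barrier, counted from the complex of the two partners, by 5.9 kcal/mol.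

Solvent enters last, through four continuum treatments. First, the barrier, counted from the complex of the two partners, moves by 0.3 kcal/mol on the way from the gas phase into a conductor-like polarizable continuum model of toluene, at B3LYP-D3(BJ)/def2-SVP, in electronic energy: the two values count as about the same. Then, the barrier, counted from the complex of the two partners, moves by 1.0 kcal/mol on the way from the gas phase into the SMD (solvation model based on density) continuum model of toluene, at B3LYP-D3(BJ)/def2-SVP, in electronic energy: the two values count as about the same. Next, the barrier, counted from the complex of the two partners, moves by 0.7 kcal/mol on the way from the gas phase into a conductor-like polarizable continuum model of acetonitrile, at B3LYP-D3(BJ)/def2-SVP, in electronic energy: the two values count as about the same. Lastly, the barrier, counted from the complex of the two partners, falls by 1.3 kcal/mol on the way from the gas phase into the SMD (solvation model based on density) continuum model of acetonitrile, at B3LYP-D3(BJ)/def2-SVP, in electronic energy.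

The step ends with a reaction energy of -25.1 kcal/mol in electronic energy between the minima at the two ends of the path at ωB97M-V/def2-TZVP//B3LYP-D3(BJ)/def2-SVP in the gas phase. The calculation also gives a reaction energy of -17.8 kcal/mol in electronic energy between the minima at the two ends of the path at B3LYP-D3(BJ)/def2-SVP in the gas phase. The blind forecast of -26.0 kcal/mol for the reaction energy in electronic energy between the minima at the two ends of the path at ωB97M-V/def2-TZVP//B3LYP-D3(BJ)/def2-SVP in the gas phase proved 0.9 kcal/mol too low, which counts as a hit.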